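`C/[CH:4]=[CH:7]/[CH:2]=[CH2:3].CC(C)OC[CH:8]=[O:5]`

Let us start with what sits on the reacting atoms. C4 carries a methyl group, C3 is a methylene end, and C8 is an aldehyde carbon bearing an isopropoxymethyl group, with O5 as its oxygen. We write the step as `C/[CH:4]=[CH:7]/[CH:2]=[CH2:3].CC(C)OC[CH:8]=[O:5]>>CC(C)OC[C@H:8]1[CH2:3][CH:2]=[CH:7][C@@H:4](C)[O:5]1`. As drawn, from left to right, this step is a hetero-Diels-Alder reaction of a diene with a heterodienophile. Two bonds form: C3-C8 forms and C4-O5 forms. C2-C7 rises to a double bond. C3-C2 drops to a single bond, C7-C4 drops to a single bond, and C8-O5 drops to a single bond. The product is a six-membered ring with its oxygen next to the methyl-bearing carbon. We follow the endo path.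

What should we write down from the structures alone? The forecaster reasoned that the isopropoxymethyl group was no conjugating activator and only mildly withdrawing. It concluded that the aldehyde was essentially unactivated. A carbonyl group adding to a simple alkyl diene should then face a barrier above the all-carbon case. The forecaster thought that trading a carbonyl pi bond for a carbon-oxygen single bond would pay less than trading an alkene pi bond for a carbon-carbon single bond. The step should then run downhill, yet less so than a carbon-only reaction would.

As we go on, unless something else is named, barriers are counted from the separated molecules and given in electronic energy, in the gas phase, at ωB97M-V/def2-TZVP//B3LYP-D3(BJ)/def2-SVP. For the saddle point the calculation gives a barrier of 19.7 kcal/mol above the separated molecules, in electronic energy at ωB97M-V/def2-TZVP//B3LYP-D3(BJ)/def2-SVP in the gas phase. As for the height of that saddle point, the blind forecast of 28.0 kcal/mol for the barrier in electronic energy above the separated molecules at ωB97M-V/def2-TZVP//B3LYP-D3(BJ)/def2-SVP in the gas phase was 8.3 kcal/mol too high.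

We look next at other levels of theory. With the saddle point and the minima on both sides kept as optimised at B3LYP-D3(BJ)/def2-SVP, the barrier in electronic energy above the separated molecules in the gas phase comes to 14.6 kcal/mol at B3LYP-D3(BJ)/def2-SVP, 20.0 kcal/mol at M06-2X/def2-TZVP, 12.4 kcal/mol at PBE0-D3(BJ)/def2-SVP and 19.7 kcal/mol at ωB97M-V/def2-TZVP. Take the geometry's own level as the reference. From B3LYP-D3(BJ)/def2-SVP to M06-2X/def2-TZVP//B3LYP-D3(BJ)/def2-SVP the barrier, counted from the separated molecules, rises by 5.4 kcal/mol; both barriers are in electronic energy in the gas phase. Against the same reference, from B3LYP-D3(BJ)/def2-SVP to PBE0-D3(BJ)/def2-SVP//B3LYP-D3(BJ)/def2-SVP the barrier, counted from the separated molecules, falls by 2.2 kcal/mol; both barriers are in electronic energy in the gas phase.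

Where does the step lead? The step shows a reaction energy that comes to -24.4 kcal/mol between the minima at the two ends of the path, in electronic energy at ωB97M-V/def2-TZVP//B3LYP-D3(BJ)/def2-SVP in the gas phase. It also shows a reaction energy that comes to -22.8 kcal/mol between the minima at the two ends of the path, in electronic energy at B3LYP-D3(BJ)/def2-SVP in the gas phase. The calculation reports a reaction energy that comes to -30.4 kcal/mol between the separate, relaxed molecules of the two sides, in electronic energy at ωB97M-V/def2-TZVP//B3LYP-D3(BJ)/def2-SVP in the gas phase. The blind forecast of -17.0 kcal/mol for the reaction energy in electronic energy between the separate, relaxed molecules of the two sides at ωB97M-V/def2-TZVP//B3LYP-D3(BJ)/def2-SVP in the gas phase was 13.4 kcal/mol too high.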